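Two reactants meet here, methanol and an imine, and the groups at their reacting atoms can be read from the drawing: `[CH3:7][OH:9].Clc1ccc([N:4]=[CH2:1])cc1>>[CH2:7]=[O:9].Clc1ccc([NH:4][CH3:1])cc1`. The step drawn here, read from left to right, is an uncatalysed transfer of two hydrogens from an alcohol to an imine. In the alcohol, C7 carries three hydrogens, H7 among them, and the hydroxyl oxygen O9, which in turn carries H9. The imine ends in a methylene carbon, C1, which bears two hydrogens and is doubly bonded to N4. N4 bears no hydrogen; its other substituent is a six-membered benzene ring with a chlorine atom on the ring carbon opposite the one bonded to N4. Two hydrogens change partners. H7 leaves C7 and passes to C1, so H7-C7 breaks and H7-C1 forms. H9 leaves O9 and passes to N4, so O9-H9 breaks and H9-N4 forms. C7-O9 rises to a double bond, which makes the first product formaldehyde. C1-N4 drops to a single bond, which leaves the second product with a methyl group on N4 and with H9 as the hydrogen of its amine nitrogen. A solvent model enters by single points alone, on the geometries optimised in the gas phase; as its zero a barrier has the separated molecules; the barriers told here are electronic energies, all at B3LYP-D3(BJ)/def2-SVP. This step's barrier stands at 17.2 kcal/mol in the gas phase and at 18.8 kcal/mol in a conductor-like polarizable continuum model of acetonitrile: the change of medium shifts the barrier by +1.6 kcal/mol. Across the 167 steps counted in this class, eight of ten shifts lie from +0.6 kcal/mol to +1.9 kcal/mol, around a median of +1.3 kcal/mol; this step is one of the counted; it lies within that span. Where a further step of this class comes in, add 1.3 kcal/mol to the value in the gas phase, and the result estimates that step's barrier in the conductor-like model of acetonitrile, the margin being 0.7 kcal/mol (so far does the span reach from its median); the margin tells how well the one medium's barrier can stand in for the other's, nothing on the continuum model's accuracy; more than half of the median shift is margin here (0.7 kcal/mol of 1.3 kcal/mol): the direction carries to a further step, the size much less so. On the present step 17.2 kcal/mol plus 1.3 kcal/mol comes out at 18.5 kcal/mol, and the calculation in the conductor-like model of acetonitrile has 18.8 kcal/mol, so that 0.3 kcal/mol lies between the two, inside the margin; had nothing been added, 1.6 kcal/mol would lie between the two. This step's gas-phase barrier is better taken from ωB97M-V/def2-TZVP, which on the same geometries gives 28.9 kcal/mol.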